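Bonds to break in `FC(F)[C:5]1=[CH:9][C@@H:3]2[CH:7]=[CH:8][C@H:1]1[CH2:11][CH2:6]2>>FC(F)[c:5]1[cH:9][cH:3][cH:7][cH:8][cH:1]1.[CH2:11]=[CH2:6]`: C3-C6 and C1-C11, two carbon-carbon single bonds; no bond has to be made between atoms that start apart. The step drawn here, read from left to right, is a retro-Diels-Alder loss of an alkene from a bicyclooctadiene to an arene. The reactant has C1 and C3 as bridgeheads, each carrying one hydrogen, and three two-carbon bridges between them. C5 and C9 form one bridge, joined by a double bond; C8 and C7 form another, also joined by a double bond; C11 and C6, two methylene carbons, form the saturated one. C5 bears the difluoromethyl group, and C9, C7 and C8 bear one hydrogen each. C1, C5, C9, C3, C7 and C8 make up a six-membered ring. Across that ring, C3-C9, C3-C7, C5-C1 and C1-C8 gain double-bond character, while C9-C5 and C8-C7 stop being localised double bonds. What is new in the products: the ring is a benzene ring with the difluoromethyl group on C5, C1 and C3 are ring carbons with one hydrogen and no link to the old bridge, and C11-C6 rises to the double bond of free ethene. Both barriers are electronic energies in the gas phase, counted from the reactant at its lowest located minimum, on geometries from B3LYP-D3(BJ)/def2-SVP. This step's barrier is 30.4 kcal/mol at B3LYP/def2-SVP and 29.3 kcal/mol at B3LYP-D3(BJ)/def2-SVP: it moves by -1.1 kcal/mol. Among the 124 steps of its class computed alike the median move is -1.1 kcal/mol; between -1.5 kcal/mol and -0.8 kcal/mol lie eight of ten: this step lies inside that span. Take the barrier at B3LYP/def2-SVP of a next step computed alike and add the median of its class; the barrier at B3LYP-D3(BJ)/def2-SVP should lie within 0.4 kcal/mol of that: the sum lay that near in eight of ten or more of the steps counted. With nothing added this step's barriers at B3LYP/def2-SVP and at B3LYP-D3(BJ)/def2-SVP lie 1.1 kcal/mol apart; the class's median added gives a sum of 29.3 kcal/mol, 0.0 kcal/mol away: within the allowance. This step is one of the 124 steps counted.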